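The forecaster could see the two structures and the bonds that change, and nothing of what the calculation would give: it had no energy, no distance, no bond order and no charge. The reaction as drawn is `COC(OC)[B:2](C(OC)OC)[CH2:1][C:8]#[N:7]>>COC(OC)[B:2](C(OC)OC)[N:7]=[C:8]=[CH2:1]`.

What do the structures say? On the left, B2 has three carbon neighbours: C1 and one carbon in each of the two dimethoxymethyl groups. C1 is a methylene carbon, and C8 links it to N7 in the nitrile. On the right, B2 stands on N7, and C1, C8 and N7 form a cumulated chain. B2-N7 forms and B2-C1 breaks, while C1-C8 rises to a double bond and C8-N7 drops to a double bond. The step drawn here, read from left to right, is a 1,3 shift of boron from carbon to nitrogen in alpha-boryl nitriles.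

What should the height of the barrier depend on? The forecaster reasoned that trivalent boron would welcome the lone pair of N7, and that this donation should lower the barrier. The nitrile axis would have to bend substantially before N7 could reach B2, and the forecaster counted that bending against the step. The forecaster assumed that the dimethoxymethyl groups would leave boron Lewis acidic and available for the bridging contact. The forecaster concluded that these opposing demands would settle the height of the barrier.

How long should the two bonds be at the saddle point? The forecaster expected B2-C1 to be stretched well beyond its normal length. B2-N7 should be comparable and slightly shorter, since the forecaster thought that the contact with boron would form readily.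

What should the transition state look like? The forecaster pictured a geometry roughly midway between the two ends, and it concluded that the transition state would be central.

So how high is the barrier? What follows is electronic energy at ωB97M-V/def2-TZVP on geometries from B3LYP-D3(BJ)/def2-SVP in the gas phase, with each barrier counted from the minimum at the reactant end of the path, wherever nothing else is named. One set of structures, the saddle point and the minima on both sides as optimised at B3LYP-D3(BJ)/def2-SVP, gives a barrier in electronic energy above the minimum at the reactant end of the path in the gas phase of 23.6 kcal/mol at B3LYP-D3(BJ)/def2-SVP, 21.0 kcal/mol at PBE0-D3(BJ)/def2-SVP, 25.6 kcal/mol at ωB97X-D/6-311+G(d,p), 25.1 kcal/mol at ωB97X-D/def2-TZVP and 23.6 kcal/mol at ωB97M-V/def2-TZVP. The blind forecast of 26.0 kcal/mol for the barrier in electronic energy above the minimum at the reactant end of the path at ωB97M-V/def2-TZVP//B3LYP-D3(BJ)/def2-SVP in the gas phase came out 2.4 kcal/mol too high.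

Does a medium around the molecule alter that height? The barrier, counted from the minimum at the reactant end of the path, rises by 1.5 kcal/mol on the way from the gas phase into the SMD (solvation model based on density) continuum model of toluene, at B3LYP-D3(BJ)/def2-SVP, in electronic energy, and the barrier, counted from the minimum at the reactant end of the path, rises by 3.1 kcal/mol on the way from the gas phase into the SMD (solvation model based on density) continuum model of acetonitrile, at B3LYP-D3(BJ)/def2-SVP, in electronic energy.

And where does the far end of the path lie? The same structures carry a 1.4 kcal/mol reaction energy in electronic energy between the minima at the two ends of the path at ωB97M-V/def2-TZVP//B3LYP-D3(BJ)/def2-SVP in the gas phase.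

What kind of point separates the two minima? The saddle point has a single imaginary frequency of 210i cm-1, and the path runs in one stage. Of the stretching of the two forming and breaking bonds in the imaginary mode, B2-C1 makes up 92%.

What happens to the bond that breaks? The optimised reactant has a B2-C1 distance of 1.58 Å at the reactant end of the path. The saddle point stretches this to a B2-C1 distance of 2.24 Å at the transition state. The forecast of 2.05 Å for B2-C1 came out 0.19 Å too short.

And the bond that forms? The finished bond in the product has a B2-N7 distance of 1.38 Å at the product end of the path. The optimised saddle point shows a B2-N7 distance of 1.60 Å at the transition state. The forecast of 1.90 Å for B2-N7 came out 0.30 Å too long.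

One question remains: the look of the transition state. By bond order is meant the Wiberg bond order in the IAO basis, by charge the IAO charge, at B3LYP-D3(BJ)/def2-SVP. The saddle point carries a bond order of 0.73 for B2-N7 at the transition state and a bond order of 0.35 for B2-C1. Along the chain, the calculation has a bond order of 1.49 for C1-C8 and a bond order of 2.10 for C8-N7. The reactant has a charge of 0.35 e on B2 at the reactant end of the path, and the saddle point has a charge of 0.31 e on B2 at the transition state. At the methylene carbon, the reactant has a charge of -0.42 e on C1 at the reactant end of the path, and the saddle point has a charge of -0.35 e on C1 at the transition state.

Measured against the two ends of the path, B2-N7 has covered 55% of the way to its product bond order, and B2-C1 has covered 75% of the way to its product bond order. On average the two forming and breaking bonds stand at 65% of their change in bond order, and the calculation records a synchronicity of 0.85 at the transition state. The blind forecast that the transition state would be central does not hold: this is a late transition state.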